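How far along its path does the saddle point of this step lie, how does that go with the reaction energy, and where does the step stand among the others of its class?

At the reactant end of the path, before any bond has started to change, the molecule is `CN1[CH2:4][C:1](c2ccc(Cl)cc2)=[C:5](C)[CH2:8]1`, and the reaction as drawn is `CN1[CH2:4][C:1](c2ccc(Cl)cc2)=[C:5](C)[CH2:8]1>>Cn1[cH:4][c:1](-c2ccc(Cl)cc2)[c:5](C)[cH:8]1.[H][H]`. The step drawn here, read from left to right, is a loss of dihydrogen from a five-membered ring (a 1,4-elimination across the ring).

The reactant is a five-membered ring of four carbons and one nitrogen, which reads around as the nitrogen, C4, C1, C5 and C8, with the nitrogen bonded to both C4 and C8. The one double bond of the ring is C1-C5. C4 and C8 are methylene carbons: C4 carries H4 and one other hydrogen, and C8 carries H8 and one other hydrogen. The nitrogen bears a methyl group, C1 bears a para-chlorophenyl group and C5 bears a methyl group. C4 therefore lies between the nitrogen and the carbon with the para-chlorophenyl group, and C8 lies between the nitrogen and the carbon with the methyl group. The products are a pyrrole, `Cc1cn(C)cc1-c1ccc(Cl)cc1`, and dihydrogen, `[H][H]`.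

In this step one bond forms and two bonds break. H4-H8 is the new bond, H4-C4 breaks and C8-H8 breaks, so each of the two methylene carbons gives up one hydrogen to the dihydrogen molecule. Three bonds of the ring change in order: C4-C1 gains double-bond character, C5-C8 gains double-bond character, and C1-C5 drops to a single bond. In the product ring, C4 and C8 each keep one hydrogen. All three substituents stay on the atoms that carry them in the reactant: the methyl group on the nitrogen, the para-chlorophenyl group on C1 and the methyl group on C5. What remains is to place the saddle point between the two ends of the path.

How far a bond has come means the share that it has made of its change in Wiberg bond order between the path's two ends; energies are electronic, at B3LYP-D3(BJ)/def2-SVP, in the gas phase, counted from the minimum at the reactant end of the path. 45.7 kcal/mol is the barrier, +4.5 kcal/mol the reaction energy. At the saddle point H4-H8 measures 1.11 Å (bond order 0.40), H4-C4 measures 1.50 Å (bond order 0.48) and C8-H8 measures 1.52 Å (bond order 0.47). There the three forming and breaking bonds have come 45% of their way on the mean; in its class, 128 steps computed alike, the median is 47% and eight of ten lie between 45% and 55%: this step lies at the lower edge of that span, within a point of its end. Up to a reaction energy of +10.1 kcal/mol, their median, these steps make up the less uphill half, with saddle points at a median of 45%; the other half at 48%: in this class the bonds have come less far at the saddle points of the less uphill steps; this step is of the less uphill half. Its class beside two others computed alike, in the order of their median reaction energies; each gives that median and the median of how far the bonds have come at the saddle points: 223 steps of the kind a 1,3-dipolar cycloaddition of a nitrone to an alkyne: -43.3 kcal/mol, 31%; 195 steps of the kind a rearrangement of an isocyanide to a nitrile: -19.3 kcal/mol, 61%; this step's own class, 128 steps: +10.1 kcal/mol, 47%. A next step of this step's class has 8 points to allow for around the class's median: eight of ten or more of its steps keep within that; less far the less uphill that next step is.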